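`[H]/N=[CH:3]\[N:2](C)[CH2:1][NH:9]O`

A methyl group on N2, a hydroxy group on N9 and an imine double bond on C3: these are the groups at the reacting atoms of `[H]/N=[CH:3]\[N:2](C)[CH2:1][NH:9]O>>C[N:2]=[CH2:1].[H]/N=[CH:3]\[NH:9]O`. The steps classed with this one are steps that start from one molecule, taken from a public data set and computed anew; they share one pattern of bonds with it: a carbon-nitrogen bond forms, two carbon-nitrogen bonds break and a carbon-nitrogen single bond becomes a double bond. For the class it counts which bonds change and which of them share an atom, nothing else in the molecule; no member has more than 10 non-hydrogen atoms.

The reactant is an open chain with N2 as its branch point: this tertiary amine nitrogen carries the methyl group, the methylene carbon C1 and the imine carbon C3. C1 bears two hydrogens and links N2 to N9. N9 bears one hydrogen and the hydroxy group. C3 bears one hydrogen and a double bond to the terminal imine nitrogen, which has a hydrogen of its own. The reacting atoms are C1, N2, C3 and N9, and at the saddle point they form a ring of four atoms. N9-C3 forms, N2-C3 breaks and C1-N9 breaks in the same step, while C1-N2 rises to a double bond. The step splits the reactant into two molecules. One product is an imine in which N2 now bears the methyl group and a double bond to C1, a methylene end. The other has the new N9-C3 bond: C3 now bears N9 in place of N2.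

Both barriers are electronic energies in the gas phase, counted from the minimum at the reactant end of the path, on geometries from B3LYP-D3(BJ)/def2-SVP. From B3LYP/def2-SVP to B3LYP-D3(BJ)/def2-SVP this step's barrier goes from 75.1 kcal/mol to 74.3 kcal/mol: by -0.8 kcal/mol. Its class, 162 steps computed alike, has a median of -0.7 kcal/mol for that change, with eight of ten from -1.6 kcal/mol to +0.2 kcal/mol: this step lies inside that span. A median move of -0.7 kcal/mol is less than the scatter around it: the allowance counts for more than the median; the barrier at B3LYP-D3(BJ)/def2-SVP of a next step computed alike is estimated by its barrier at B3LYP/def2-SVP with the class's median added, give or take 0.9 kcal/mol: of the steps counted, eight of ten or more bear that out. If nothing is added, this step's barrier at B3LYP/def2-SVP is 0.8 kcal/mol off the one at B3LYP-D3(BJ)/def2-SVP; once the median is added the distance is 0.1 kcal/mol (the sum: 74.4 kcal/mol): within the allowance. This step is itself among the 162 steps counted.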